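I start with what the forecaster could see. It had the structures, the bonds that change, the level and the medium. It had no number of the calculation. So I look at the same drawing it had.

`COC(=O)[C:9]([CH2:8][C@@H:7](OC)[CH:5]=[CH2:3])=[CH2:6]>>COC(=O)[C:9](=[CH2:8])[CH2:6][CH2:3]/[CH:5]=[CH:7]/OC`

As drawn, from left to right, this step is a Cope rearrangement.

I read the chain atom by atom. It runs C3, C5, C7, C8, C9, C6. The reactant has two double bonds, C3-C5 and C9-C6. C7 carries the methoxy group. C9 carries the ester group. Two end carbons, C3 and C6, are the ones that meet. C3-C6 forms. C7-C8 breaks. C3-C5 drops to a single bond, and so does C9-C6. C5-C7 rises to a double bond, and so does C8-C9. I fix that picture and move on.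

Now the forecaster's line of thought, as I follow it. The forecaster reasoned that an oxygen lone pair on C7 would stabilise radical or cationic character at that carbon during the stretching of C7-C8. It thought this would loosen that bond early. The forecaster expected an enol ether as the product, and it reasoned that this stabilised alkene would drive the step downhill. The forecaster argued that the ester on C9 would stabilise the delocalised six-electron array and keep the product conjugated. It concluded that both effects should bring the barrier below that of an unsubstituted hexadiene.

Then the geometry. The forecaster expected the donor on C7 to put the breaking bond somewhat ahead of the forming one. The forecaster expected a stretched C7-C8 and an open C3-C6 contact at the saddle point. Both bonds should be partly advanced at the saddle point, and the step should be only moderately exothermic. The forecaster concluded that the transition state would be central.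

I leave the forecast there and go to the calculation. The reacting atoms form a ring of six atoms at the saddle point, and that ring is a chair, laid out roughly as in the chair form of cyclohexane.

Energies need a convention: what follows is free energy (low modes after Grimme, 1 atm) at ωB97M-V/def2-TZVP on geometries from B3LYP-D3(BJ)/def2-SVP in the gas phase, with each barrier counted from the minimum at the reactant end of the path, wherever nothing else is named.

How high is the climb? The calculation gives a barrier of 32.6 kcal/mol at ωB97M-V/def2-TZVP//B3LYP-D3(BJ)/def2-SVP in the gas phase, in free energy (low modes after Grimme, 1 atm), above the minimum at the reactant end of the path. The blind forecast of 29.0 kcal/mol for the barrier in free energy (low modes after Grimme, 1 atm) above the minimum at the reactant end of the path at ωB97M-V/def2-TZVP//B3LYP-D3(BJ)/def2-SVP in the gas phase lies 3.6 kcal/mol under the calculated value.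

I note the balance of the step as well. It comes with a reaction energy of -2.1 kcal/mol at ωB97M-V/def2-TZVP//B3LYP-D3(BJ)/def2-SVP in the gas phase, in free energy (low modes after Grimme, 1 atm), between the minima at the two ends of the path.

Where does the forming bond stand? The optimised structure has C3-C6 at 1.92 Å at the transition state, against C3-C6 at 1.55 Å at the product end of the path. The blind forecast of 2.20 Å for C3-C6 at the transition state is 0.28 Å longer than the calculated value.

Now the breaking bond. I read C7-C8 at 1.55 Å at the reactant end of the path, then C7-C8 at 1.85 Å at the transition state. The forecast of 2.05 Å for C7-C8 is 0.20 Å longer than the calculated value.

I set the two side by side. C7-C8 at the transition state, 1.85 Å, is shorter than C3-C6, 1.92 Å.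

Lengths are one measure. Bond orders are the other, and they need their convention too: charges are IAO charges and bond orders are Wiberg bond orders in the IAO basis, at B3LYP-D3(BJ)/def2-SVP.

The two main bonds carry a C3-C6 bond order of 0.57 at the transition state and a C7-C8 bond order of 0.61. Around the ring I find a C5-C7 bond order of 1.27 and a C8-C9 bond order of 1.27. Then come a C3-C5 bond order of 1.40 and a C9-C6 bond order of 1.33.

I turn those orders into progress. C3-C6 has covered 58% of the way to its product bond order. C7-C8 has covered 36% of the way to its product bond order. C3-C6 is further along than C7-C8 at the transition state. The forecaster's guess that the breaking bond would be ahead of the forming one does not hold. On average the two forming and breaking bonds stand at 47% of their change in bond order at the transition state. The pair has a synchronicity of 0.77 at the transition state. Along the path the bonds change in one stage.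

One question remains: where on the path does the saddle point sit? The blind forecast that the transition state would be central holds: the transition state is central.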